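Which bonds have to be made and which are changed in `C[CH:5]=[N+:8]=[N-:2].C1COC([C:7]#[N:1])O1>>C[C@@H:5]1[N:8]=[N:2][N:1]=[C:7]1C1OCCO1`, and what does the barrier of this step come to?

The step drawn here, read from left to right, is a 1,3-dipolar cycloaddition of a diazo compound to a nitrile.

Two bonds have to be made: C5-C7 forms and N2-N1 forms. No bond breaks, and three bonds stay between their atoms as bonds of another drawn order or of the same one. C5-N8 drops to a single bond. C7-N1, the triple bond of the cyano group, drops to a double bond. N8-N2 is drawn as a double bond on both sides of the arrow.

The first molecule, `C[CH:5]=[N+:8]=[N-:2]`, is diazoethane, with the chain C5, N8, N2. The formal positive charge stands on the inner nitrogen N8 and the formal negative charge on the terminal nitrogen N2. C5 carries a methyl group and one hydrogen, and it keeps both. The second molecule, `[N:1]#[C:7]C1OCCO1`, is a nitrile whose cyano group has C7 at one end and the terminal nitrogen N1 at the other. C7 is bonded to a carbon of a five-membered dioxolane ring of three carbons and two oxygens. That ring carbon stands between the two oxygens and carries one hydrogen. No atom of the dioxolane ring is among the reacting atoms. The carbon end of the diazo unit pairs with the carbon of the cyano group, and the nitrogen end of the diazo unit pairs with the nitrogen of the cyano group.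

The product, `C[C@@H:5]1[N:8]=[N:2][N:1]=[C:7]1C1OCCO1`, holds a new five-membered ring of two carbons and three nitrogens and bears no formal charges. In it C5 is a stereocentre as drawn, and C7 bears the dioxolane ring.

In this class two molecules meet at the saddle point; level, geometries and harmonic frequencies: B3LYP-D3(BJ)/def2-SVP, gas phase; both barriers count from the separated molecules.

Zero-point energy is what a molecule's vibrations keep at absolute zero; a barrier takes in its change from starting point to saddle point.

10.7 kcal/mol in electronic energy, 12.2 kcal/mol with zero-point energy: a correction of +1.5 kcal/mol.

In the 47 reactions counted for this class the median correction is +1.4 kcal/mol, four in five from +0.9 kcal/mol to +1.8 kcal/mol.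

Among these reactions a correction of +1.4 kcal/mol brought the electronic barrier to the one with zero-point energy, within a margin of 0.5 kcal/mol, in at least four cases in five.

For this reaction the sum is 12.1 kcal/mol, the computed barrier 12.2 kcal/mol: a gap of 0.1 kcal/mol, inside the margin.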